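Look at the board and start with the groups: `CS/[CH:8]=[CH:7]/[CH:1]=[CH2:3].N#Cc1cccc([CH:5]=[O:2])c1>>CS[C@H:8]1[CH:7]=[CH:1][CH2:3][C@H:5](c2cccc(C#N)c2)[O:2]1`. On the left, C8 carries a methylthio group and stands at one end of a chain of four carbons; C3, a methylene end, stands at the other. In the partner, C5 is an aldehyde carbon with a hydrogen and a benzene ring on it, and that ring has a cyano group in the meta position. Where does the sulfur end up? It stays on C8, which now also holds O2.

What has to change? C3-C5 forms and C8-O2 forms, and the product has a ring of six atoms. C1-C7 rises to a double bond, while C3-C1, C7-C8 and C5-O2 each drop to a single bond. The step drawn here, read from left to right, is a hetero-Diels-Alder reaction of a diene with a heterodienophile.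

The saddle point and the minima on both sides were optimised at B3LYP-D3(BJ)/def2-SVP, and every other level here is a single point on those geometries. At the saddle point the reacting atoms form a ring of six atoms, and the shape is exo. How high is the barrier? And what does each other level make of this one saddle point?

One convention comes before any number: unless something else is named, an energy here is an electronic energy at B3LYP-D3(BJ)/def2-SVP in the gas phase and a barrier is counted from the separated molecules. Where the geometry was found, the calculation gives a 15.8 kcal/mol barrier at B3LYP-D3(BJ)/def2-SVP in the gas phase, in electronic energy, above the separated molecules. Change the basis set alone and you have a 19.0 kcal/mol barrier at B3LYP-D3(BJ)/def2-TZVP//B3LYP-D3(BJ)/def2-SVP in the gas phase, in electronic energy, above the separated molecules. Now change the functional on that basis set, still on those geometries, and you have a 20.2 kcal/mol barrier at ωB97M-V/def2-TZVP//B3LYP-D3(BJ)/def2-SVP in the gas phase, in electronic energy, above the separated molecules. One further functional on the same basis set brings a 21.6 kcal/mol barrier at ωB97X-D/def2-TZVP//B3LYP-D3(BJ)/def2-SVP in the gas phase, in electronic energy, above the separated molecules.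

What about the other end of the path? The level of the optimisation has a -26.3 kcal/mol reaction energy at B3LYP-D3(BJ)/def2-SVP in the gas phase, in electronic energy, between the separate, relaxed molecules of the two sides. With the basis set changed, you read a -19.0 kcal/mol reaction energy at B3LYP-D3(BJ)/def2-TZVP//B3LYP-D3(BJ)/def2-SVP in the gas phase, in electronic energy, between the separate, relaxed molecules of the two sides. The next level on those geometries brings a -28.3 kcal/mol reaction energy at ωB97M-V/def2-TZVP//B3LYP-D3(BJ)/def2-SVP in the gas phase, in electronic energy, between the separate, relaxed molecules of the two sides. The last one brings a -25.5 kcal/mol reaction energy at ωB97X-D/def2-TZVP//B3LYP-D3(BJ)/def2-SVP in the gas phase, in electronic energy, between the separate, relaxed molecules of the two sides.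

Now set each barrier against the geometry's own level, in the order you have just heard. Take the change of basis set: from B3LYP-D3(BJ)/def2-SVP to B3LYP-D3(BJ)/def2-TZVP//B3LYP-D3(BJ)/def2-SVP the barrier, counted from the separated molecules, rises by 3.2 kcal/mol; both barriers are in electronic energy in the gas phase. For the next level, from B3LYP-D3(BJ)/def2-SVP to ωB97M-V/def2-TZVP//B3LYP-D3(BJ)/def2-SVP the barrier, counted from the separated molecules, rises by 4.4 kcal/mol; both barriers are in electronic energy in the gas phase. And for the last one, from B3LYP-D3(BJ)/def2-SVP to ωB97X-D/def2-TZVP//B3LYP-D3(BJ)/def2-SVP the barrier, counted from the separated molecules, rises by 5.8 kcal/mol; both barriers are in electronic energy in the gas phase.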